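For the step `Fc1ccccc1[C:5]#[N+:7][S-:6].c1coc([CH:2]=[CH2:1])n1>>Fc1ccccc1[C:5]1=[N:7][S:6][C@@H:2](c2ncco2)[CH2:1]1`, how high is the barrier, how long are the two forming bonds at the transition state, and how far along the path does that transition state lie?

The forecaster reasoned that C5 would be the electrophilic end of the dipole, with the electron-poor fluoroaryl group on it and the positively charged N7 beside it. The forecaster judged S6 to be the soft and large nucleophilic end. It reasoned that C1 should be the more nucleophilic carbon of the alkene. It thought that C2 would best carry developing charge because of the conjugation of the vinyl group to the oxazole ring. The forecaster reasoned that the contact between the more electrophilic dipole end and the more nucleophilic alkene end would draw C5 and C1 close at the transition state. It expected S6 and C2 to stand noticeably further apart because of the size of sulfur, a third-row atom. The forecaster argued that nitrile sulfides were high-energy dipoles with a small gap to alkenes. It assumed that the treatment chosen would lower the apparent barrier counted from the prereactive complex. The forecaster inferred a figure for the barrier from these two thoughts. The forecaster pictured both forming bonds as still long at the transition state; it concluded that the transition state would lie early on the path.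

The step drawn here, read from left to right, is a 1,3-dipolar cycloaddition of a nitrile sulfide to an alkene.

Partner A is `Fc1ccccc1[C:5]#[N+:7][S-:6]`, which bears C5, S6 and N7, and partner B is `[CH2:1]=[CH:2]c1ncco1`, which bears C1 and C2.

Which bonds must change is plain from the drawing. C5 carries the fluorinated benzene ring, and C2 carries the oxazole ring. C1 is the terminal methylene end of the vinyl group. C5-C1 and S6-C2 form, and N7 takes no new bond and stays between C5 and S6. On the left C5-N7 is drawn as a triple bond and on the right as a double bond, while C1-C2 drops to a single bond. The drawn product holds a new five-membered ring. The answer takes the geometry up first, then the charges, then the energies.

Along the path the bonds change in one stage. Now the lengths at the saddle point. The closed bond in the product gives the yardstick, with a C5-C1 distance of 1.53 Å at the product end of the path. The optimised saddle point has a C5-C1 distance of 2.21 Å at the transition state. The forecast of 2.15 Å for C5-C1 came out 0.06 Å too short, which counts as a hit.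

The other new bond ends with an S6-C2 distance of 1.88 Å at the product end of the path. The computed structure of the saddle point carries an S6-C2 distance of 2.86 Å at the transition state. The forecast of 2.55 Å for S6-C2 came out 0.31 Å too short.

The bond orders are of Wiberg's kind, in the IAO basis and the charges are IAO charges, at B3LYP-D3(BJ)/def2-SVP. The two new contacts appear with C5-C1 with a bond order of 0.30 at the transition state and S6-C2 with a bond order of 0.19. The bonds inside the partners change as well, and there the same structure has C5-N7 with a bond order of 2.10 and C1-C2 with a bond order of 1.59. C5-C1 has made 30% of its change in bond order, and S6-C2 has made 21% of its change in bond order. On average the two forming bonds stand at 26% of their change in bond order. The blind forecast that the transition state would be early holds: the transition state is early.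

Charges on the reacting atoms come next, each beside its value in the reactants. S6 carries -0.09 e on S6 at the reactant end of the path and 0.05 e on S6 at the transition state. C5 carries 0.13 e on C5 at the reactant end of the path and 0.11 e on C5 at the transition state. C1 carries -0.26 e on C1 at the reactant end of the path and -0.29 e on C1 at the transition state. C2 carries -0.15 e on C2 at the reactant end of the path and -0.15 e on C2 at the transition state. Between the two molecules, partner A has given up 0.04 e of charge at the transition state, and partner B has taken up 0.04 e of charge at the transition state.

The energies close the answer. Energies are given in electronic energy at B3LYP-D3(BJ)/def2-TZVP//B3LYP-D3(BJ)/def2-SVP in the gas phase, unless something else is named, and a barrier is counted from the complex of the two partners. For the step as a whole the calculation has a -28.2 kcal/mol reaction energy in electronic energy between the minima at the two ends of the path at B3LYP-D3(BJ)/def2-TZVP//B3LYP-D3(BJ)/def2-SVP in the gas phase.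

What each partner pays on the way to the saddle point is the next matter. The electronic distortion energy of partner B at B3LYP-D3(BJ)/def2-SVP in the gas phase, 4.1 kcal/mol, is smaller than that of partner A, 12.6 kcal/mol. The 12.6 kcal/mol of electronic energy to distort partner A, the 4.1 kcal/mol of electronic energy to distort partner B and the electronic interaction energy of -14.3 kcal/mol between them add up to the barrier of 2.4 kcal/mol in electronic energy above the separated molecules at B3LYP-D3(BJ)/def2-SVP in the gas phase.

The step faces a barrier in electronic energy above the complex of the two partners at B3LYP-D3(BJ)/def2-TZVP//B3LYP-D3(BJ)/def2-SVP in the gas phase that comes to 12.5 kcal/mol. The blind forecast of 12.0 kcal/mol for the barrier in electronic energy above the complex of the two partners at B3LYP-D3(BJ)/def2-TZVP//B3LYP-D3(BJ)/def2-SVP in the gas phase came out 0.5 kcal/mol too low, which counts as a hit. On the same geometries the more reliable ωB97M-V/def2-TZVP gives this step a barrier of 15.1 kcal/mol above the complex of the two partners and a reaction energy of -40.2 kcal/mol.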